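The step as drawn, `CN(C)C(=O)[C:5](=[O:1])[CH2:4][Si:2](C)(C)C>>CN(C)C(=O)[C:5]([O:1][Si:2](C)(C)C)=[CH2:4]`, has a trimethylsilyl group on a methylene carbon, and that methylene stands next to a ketone carbon. As drawn, from left to right, this step is a 1,3-shift of a silyl group from carbon to oxygen. The reactant is an alpha-ketoamide: the ketone carbon C5 carries the doubly bonded oxygen O1 and is joined on one side to the methylene carbon C4 and on the other to the carbonyl carbon of a dimethylamide group. That amide carbon bears its own oxygen and a nitrogen with two methyl groups. C4 holds two hydrogens and the silicon Si2. Si2 has four carbon neighbours: three methyl groups and C4. O1 is terminal, bonded to C5 alone. The reacting atoms form a chain that runs from Si2 through C4 and C5 to O1, and in the reactant Si2 and O1 are unbonded, with two carbons between them. The amide group and the three methyl groups on silicon carry no labels and stand unchanged on both sides of the arrow, and neither structure bears a formal charge. Among the labelled atoms, Si2-O1 forms and Si2-C4 breaks. C4-C5 rises to a double bond, and C5-O1 drops to a single bond. The product `[CH2:4]=[C:5]([O:1][Si:2](C)(C)C)C(=O)N(C)C` is a silyl enol ether: O1 now bridges C5 and Si2, C4 is a terminal methylene end that keeps its two hydrogens, and C5 bears the dimethylamide group on the new carbon-carbon double bond. On geometries from B3LYP-D3(BJ)/def2-SVP throughout: electronic energies in the gas phase, with barriers from the reactant at its lowest located minimum. -2.1 kcal/mol: by so much this step's barrier moves from B3LYP-D3(BJ)/def2-SVP, 36.3 kcal/mol, to B3LYP-D3(BJ)/def2-TZVP, 34.2 kcal/mol. The class's own record, 83 steps computed alike: a median move of -1.6 kcal/mol, eight of ten from -2.1 kcal/mol to -1.2 kcal/mol: this step lies at the lower edge of that span. The barrier at B3LYP-D3(BJ)/def2-SVP with the class's median added came within 0.5 kcal/mol of the barrier at B3LYP-D3(BJ)/def2-TZVP in eight of ten or more of these steps: allow for as much on a next step of the class. For this step too the sum came within the allowance: 34.7 kcal/mol, 0.5 kcal/mol from its barrier at B3LYP-D3(BJ)/def2-TZVP; without the median added the miss is 2.1 kcal/mol; this step is itself among the 83 steps counted.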